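`[O-][N+](c1n(c(C)nc1)CC[S:5][C:2]([N:10]1[C@H:1]([CH3:6])[CH2:4][CH2:9][CH2:8][C@H:7]1[CH3:3])=S)=O`

The part that moves is the ring C1-C4-C9-C8-C7-N10. Here is the whole molecule: `[O-][N+](c1n(c(C)nc1)CC[S:5][C:2]([N:10]1[C@H:1]([CH3:6])[CH2:4][CH2:9][CH2:8][C@H:7]1[CH3:3])=S)=O`. The motion is a piperidine ring leaving its chair. I look at what sits on that ring. C1 carries the methyl group C6, and C7 carries the methyl group C3. Both carbons flank N10. The ring carbons C4, C9 and C8 carry only hydrogens. N10 has its third bond to C2, the thiocarbonyl carbon. C2 goes on through S5 to an ethylene chain, and that chain ends on a methyl-bearing nitroimidazole ring. I set that tail aside and keep my eyes on the ring. The neural network potential OrbMol v2 provided the coordinates and energies. The drawing gives me connections and stereocentres, and it leaves the shape open. How do the methyl groups on C1 and C7 stand in the chair? Where does the ring go from there? What happens at N10 along the way? What happens around C2-N10? What does the step cost?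

I take the chair first. In the chair, C6 on C1 is axial and C3 on C7 is equatorial. The path starts from this chair, which need not be the lower one. Now I follow the ring. From the chair the ring goes over to a twist-boat. I check the bonds at N10 to C1, C7 and C2. The angle sum at N10 reads 358° at the top of the barrier, against about 355° in the chair and about 360° in the twist-boat. Then I set the thiocarbonyl group against the ring. The departure from flat about C2-N10 is about 25° at the top of the barrier. I note where the numbers come from. The potential approximates ωB97M-V/def2-TZVPD. Now I turn to the energies. Counting starts at the first minimum, in gas-phase electronic energy, if nothing else is said. The climb from the chair comes to a barrier of 6.0 kcal/mol in electronic energy, alongside a free energy barrier of 6.6 kcal/mol at 298 K (low modes after Grimme). The path was traced from a single starting conformer. The twist-boat faces a return barrier of 7.6 kcal/mol in electronic energy. The end lies 1.6 kcal/mol below the start in electronic energy. In free energy at 298 K, end minus start is -1.5 kcal/mol. I mark where my walk ends. The inverted chair lies beyond this step and was left out.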